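`C[C:10]#[N+:3][N-:2][C:1](c1c(F)c(F)c(F)c(F)c1F)=[C:6](C)[CH3:9]`

The bonds to be made and broken are H9-C10 and H9-C9, in the reaction as drawn: `C[C:10]#[N+:3][N-:2][C:1](c1c(F)c(F)c(F)c(F)c1F)=[C:6](C)[CH3:9]>>C/[CH:10]=[N:3]/[N:2]=[C:1](/c1c(F)c(F)c(F)c(F)c1F)[C:6](C)=[CH2:9]`. H9-C9 breaks at the methyl carbon C9, which stands on C6, and H9-C10 forms at C10, which carries the other methyl group of the dipole end and is triply bonded to N3. Between these two carbons runs the chain C6, C1, N2, N3, and its bonds are redrawn in the same step. C9-C6 rises to a double bond, C6-C1 drops to a single bond, C1-N2 rises to a double bond, and the triple bond N3-C10 becomes a double bond. The formal charges on N3 and N2 in the reactant are gone in the product. The pentafluorophenyl group stays on C1, and the second methyl group stays on C6. As drawn, from left to right, this step is a [1,6] shift of hydrogen from a methyl group, cis to the dipole on the far carbon of the vinyl group, to the nitrile carbon of an N-vinyl nitrile imine, giving an azine. This shift is one of two rival steps of this nitrile imine, and this calculation does not show it to beat the other, ring closure to a 4H-pyrazole.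

How high is the barrier of this shift? From which point is it counted, and what becomes of the number when the starting point, the level or the medium is changed? Energies are given in electronic energy at ωB97M-V/def2-TZVP//B3LYP-D3(BJ)/def2-SVP in the gas phase and a barrier is counted from the reactant at its lowest located minimum, unless something else is named. For the shift as drawn, the calculation gives a 26.5 kcal/mol barrier at ωB97M-V/def2-TZVP//B3LYP-D3(BJ)/def2-SVP in the gas phase, in electronic energy, above the reactant at its lowest located minimum.

On the reactant side, the path from the saddle point ends in a minimum of its own, and that minimum is a second place to start the count. Counted from there, the same saddle point has a 23.7 kcal/mol barrier at ωB97M-V/def2-TZVP//B3LYP-D3(BJ)/def2-SVP in the gas phase, in electronic energy, above the minimum at the reactant end of the path.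

Next comes the level of theory. The structures stay as they are and the energy is evaluated anew: on the geometries optimised at B3LYP-D3(BJ)/def2-SVP, the saddle point's and those of the minima on both sides, the barrier in electronic energy above the reactant at its lowest located minimum in the gas phase comes to 24.6 kcal/mol at B3LYP-D3(BJ)/def2-SVP, 24.0 kcal/mol at PBE0-D3(BJ)/def2-TZVP, 25.6 kcal/mol at ωB97X-D/6-311+G(d,p), 26.5 kcal/mol at ωB97X-D/def2-TZVP and 26.5 kcal/mol at ωB97M-V/def2-TZVP. Each of these values can also be set beside the level of the geometries. In one comparison, set against B3LYP-D3(BJ)/def2-SVP, PBE0-D3(BJ)/def2-TZVP//B3LYP-D3(BJ)/def2-SVP moves the barrier, counted from the reactant at its lowest located minimum, by 0.6 kcal/mol: the two values count as about the same; both barriers are in electronic energy in the gas phase. In a second, set against B3LYP-D3(BJ)/def2-SVP, ωB97X-D/6-311+G(d,p)//B3LYP-D3(BJ)/def2-SVP moves the barrier, counted from the reactant at its lowest located minimum, by 1.0 kcal/mol: the two values count as about the same; both barriers are in electronic energy in the gas phase. In a third, set against B3LYP-D3(BJ)/def2-SVP, ωB97X-D/def2-TZVP//B3LYP-D3(BJ)/def2-SVP raises the barrier, counted from the reactant at its lowest located minimum, by 1.9 kcal/mol; both barriers are in electronic energy in the gas phase.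

The last thing varied is the medium, through four continuum treatments. Two of them model one solvent: at B3LYP-D3(BJ)/def2-SVP, in electronic energy, a conductor-like polarizable continuum model of acetonitrile in place of the gas phase moves the barrier, counted from the reactant at its lowest located minimum, by 0.6 kcal/mol: the two values count as about the same, and at B3LYP-D3(BJ)/def2-SVP, in electronic energy, the SMD (solvation model based on density) continuum model of acetonitrile in place of the gas phase moves the barrier, counted from the reactant at its lowest located minimum, by 0.3 kcal/mol: the two values count as about the same. The other two model a second solvent: at B3LYP-D3(BJ)/def2-SVP, in electronic energy, a conductor-like polarizable continuum model of toluene in place of the gas phase moves the barrier, counted from the reactant at its lowest located minimum, by 0.3 kcal/mol: the two values count as about the same, and at B3LYP-D3(BJ)/def2-SVP, in electronic energy, the SMD (solvation model based on density) continuum model of toluene in place of the gas phase moves the barrier, counted from the reactant at its lowest located minimum, by 0.1 kcal/mol: the two values count as about the same.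

What remains is where the step leads: the azine `[CH2:9]=[C:6](C)/[C:1](=[N:2]\[N:3]=[CH:10]\C)c1c(F)c(F)c(F)c(F)c1F`, with the former H9 now on C10. The step has a -19.9 kcal/mol reaction energy at B3LYP-D3(BJ)/def2-SVP in the gas phase, in electronic energy, between the minima at the two ends of the path. It also shows a -24.7 kcal/mol reaction energy at ωB97M-V/def2-TZVP//B3LYP-D3(BJ)/def2-SVP in the gas phase, in electronic energy, between the minima at the two ends of the path.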